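What happens when the two molecules in `O=[C:5]=[CH:8]F.c1csc([CH:2]=[O:6])c1>>O=[C:5]1[C@H:8](F)[C@@H:2](c2cccs2)[O:6]1` react, and how high is the barrier of that step?

Let us read the structures before anything else. In the ketene `O=[C:5]=[CH:8]F`, C5 is the central carbon: it holds the ketene oxygen by a double bond and is double-bonded to C8 on its other side. C8 is the end of that chain, and it carries one fluorine and one hydrogen. In the aldehyde `c1csc([CH:2]=[O:6])c1`, C2 is the carbonyl carbon and O6 is its oxygen. C2 also carries one hydrogen and the thiophene ring, attached at the ring carbon next to sulfur. That thiophene ring has five atoms, one of them sulfur, and none of its bonds stands among those that change here.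

Now go to the product, `O=[C:5]1[C@H:8](F)[C@@H:2](c2cccs2)[O:6]1`. It has a four-membered ring, a beta-lactone. Walk round that ring and you pass C5, C8, C2 and O6. Each molecule has given two neighbouring atoms: C5 and C8 from the ketene, C2 and O6 from the aldehyde. The fluorine has stayed on C8, the thiophene on C2, and the ketene oxygen on C5, where it is now the carbonyl oxygen of the lactone.

So what must change? C8-C2 forms, joining the fluorine-bearing carbon to the aldehyde carbon. C5-O6 forms, joining the central ketene carbon to the aldehyde oxygen. C8-C5 drops to a single bond. C2-O6 drops to a single bond. C8 and C2 are stereocentres as drawn in the product. What remains is the height of the barrier.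

Each number in a solvent rests on single points at the gas-phase geometries, in electronic energy at B3LYP-D3(BJ)/def2-SVP, and is set against the gas phase; the barrier is counted from the complex of the two partners; up to 0.5 kcal/mol counts as about the same. For this step the calculation finds a barrier of 12.4 kcal/mol in the gas phase. In acetonitrile the conductor-like model lowers the barrier by 4.3 kcal/mol and SMD lowers it by 4.8 kcal/mol. In toluene the conductor-like model lowers the barrier by 2.1 kcal/mol and SMD lowers it by 2.4 kcal/mol. Of the two solvents in the conductor-like model, acetonitrile gives the lower barrier, by 2.2 kcal/mol. By charge is meant the IAO charge. The labelled atoms are, as drawn, C5 and C8 of the ketene and C2 and O6 of the aldehyde: C8-C2 forms, C5-O6 forms, C8-C5 drops to a single bond and C2-O6 drops to a single bond. At the transition state the labelled atoms bear about as much charge, signs aside, as at the reactant end of the path. Take 100 steps computed alike whose labelled atoms bear about as much charge, signs aside, at the transition state: acetonitrile in the conductor-like model lowers the barrier in 51 of them, leaves it about the same in 33 and raises it in 16; this step is among the 51 with the lower barrier; in SMD acetonitrile lowers this step's barrier.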